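`CC(C)[C@:2]1(C(F)(F)F)[CH2:7][C:9](=O)[O:3]1`

Let us start at the ring carbon C2 in `CC(C)[C@:2]1(C(F)(F)F)[CH2:7][C:9](=O)[O:3]1`. It carries an isopropyl group and a trifluoromethyl group, and its two remaining bonds go to the ring oxygen O3 and the ring methylene carbon C7. Next to C7 stands C9, the carbonyl carbon, which closes the ring through O3. So the ring has four atoms: C2, C7, C9 and O3.

Now we write the whole step on the board: `CC(C)[C@:2]1(C(F)(F)F)[CH2:7][C:9](=O)[O:3]1>>CC(C)[C:2](C(F)(F)F)=[CH2:7].O=[C:9]=[O:3]`. The step drawn here, read from left to right, is a loss of carbon dioxide from a beta-lactone ([2+2] cycloreversion to an alkene).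

We go round the ring on the board. Two bonds break, C7-C9 and C2-O3. The ring atoms part as two pairs: C2 stays bonded to C7, and O3 stays bonded to C9. C7-C2 rises to a double bond, and C7 ends as a methylene end of the alkene, with both substituents still on C2. O3-C9 rises to a double bond, and C9 leaves with its carbonyl oxygen as carbon dioxide. The stereocentre drawn at C2 is gone on the right-hand side.

The saddle point of this step and the minima on both sides were optimised at B3LYP-D3(BJ)/def2-SVP. We then add two single-point levels, M06-2X/6-311+G(d,p) and M06-2X/def2-TZVP. Three questions go on the board. How high is the barrier at the level of the geometry? How far does it differ at each of the other levels? And what is the reaction energy at each?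

Energies are given in electronic energy at B3LYP-D3(BJ)/def2-SVP in the gas phase, unless something else is named, and a barrier is counted from the reactant at its lowest located minimum.

We take the shifts one at a time, starting with the first single-point level. Going from B3LYP-D3(BJ)/def2-SVP to M06-2X/6-311+G(d,p)//B3LYP-D3(BJ)/def2-SVP, in electronic energy in the gas phase, raises the barrier, counted from the reactant at its lowest located minimum, by 6.1 kcal/mol. Now the second single-point level, on the same geometries. Going from B3LYP-D3(BJ)/def2-SVP to M06-2X/def2-TZVP//B3LYP-D3(BJ)/def2-SVP, in electronic energy in the gas phase, raises the barrier, counted from the reactant at its lowest located minimum, by 6.3 kcal/mol.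

With the shifts on the board, we write down the barriers themselves. The barrier in electronic energy above the reactant at its lowest located minimum in the gas phase, always with the saddle point and the minima on both sides as optimised at B3LYP-D3(BJ)/def2-SVP, comes to 39.1 kcal/mol at B3LYP-D3(BJ)/def2-SVP, 45.2 kcal/mol at M06-2X/6-311+G(d,p) and 45.3 kcal/mol at M06-2X/def2-TZVP.

That leaves the far side of the step, with the alkene and carbon dioxide apart from each other. The calculation arrives at a -8.4 kcal/mol reaction energy in electronic energy between the separate, relaxed molecules of the two sides at B3LYP-D3(BJ)/def2-SVP in the gas phase. Next on the board comes a -8.8 kcal/mol reaction energy in electronic energy between the separate, relaxed molecules of the two sides at M06-2X/6-311+G(d,p)//B3LYP-D3(BJ)/def2-SVP in the gas phase. Then we write a -9.6 kcal/mol reaction energy in electronic energy between the separate, relaxed molecules of the two sides at M06-2X/def2-TZVP//B3LYP-D3(BJ)/def2-SVP in the gas phase.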